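`CC(=O)c1ccc(/[N:7]=[C:5](\C)[O:9][C:4](C)=O)cc1`

An acetyl group sits on O9, a methyl group sits on C5, and N7 carries a phenyl ring with a further acetyl group at the para position, in the step `CC(=O)c1ccc(/[N:7]=[C:5](\C)[O:9][C:4](C)=O)cc1>>CC(=O)c1ccc([N:7]([C:4](C)=O)[C:5](C)=[O:9])cc1`. The step drawn here, read from left to right, is a Mumm rearrangement. The reactant is one neutral molecule, and the reacting atoms form the open chain N7, C5, O9, C4, which runs from the phenyl ring to the acetyl carbonyl carbon. C5 is bonded to three atoms: the carbon of its methyl group, O9 by a single bond and N7 by a double bond. O9 links C5 and C4 and has these two carbons as its only neighbours. C4 bears a methyl group and a doubly bonded oxygen, and both stay on C4 on each side of the arrow. N7 bears the phenyl ring and C5, and no hydrogen stands on any of the reacting atoms. The ring and its para acetyl group are drawn alike in reactant and product. Across the arrow, O9-C4 breaks and N7-C4 forms, so the acetyl group of C4 passes from oxygen to nitrogen. C5-O9 rises to a double bond, and C5-N7 drops to a single bond. The new molecule is an isomer of the reactant: N7 now holds three single bonds, to the phenyl ring, C4 and C5, and O9 is the carbonyl oxygen of C5, which leaves two acetyl groups on one nitrogen. On geometries from B3LYP-D3(BJ)/def2-SVP throughout: electronic energies in the gas phase, with barriers from the reactant at its lowest located minimum. -2.2 kcal/mol: by so much this step's barrier moves from M06-2X/def2-TZVP, 22.9 kcal/mol, to ωB97M-V/def2-TZVP, 20.7 kcal/mol. Eight of ten of the 52 steps of its class computed alike show a move between -2.9 kcal/mol and -2.1 kcal/mol, with a median of -2.5 kcal/mol: this step lies inside that span. For a next step of this class computed alike: add the class's median to the barrier at M06-2X/def2-TZVP and allow for 0.4 kcal/mol: in eight of ten or more of these steps the sum lay that near the barrier at ωB97M-V/def2-TZVP. For this step too the sum came within the allowance: 20.4 kcal/mol, 0.3 kcal/mol from its barrier at ωB97M-V/def2-TZVP; with nothing added the two barriers lie 2.2 kcal/mol apart; this step is itself among the 52 steps counted.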